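Question: follow the cycloaddition of `C=C[N:3]=[N+:5]=[N-:8]` to `CC[C:9]#[C:7]C(=O)OC` along its computed path, and say where the transition state lies and what the barrier is.

The bonds to be made are N3-C7 and N8-C9, and both are new bonds between the two molecules. The labelled reaction is `C=C[N:3]=[N+:5]=[N-:8].CC[C:9]#[C:7]C(=O)OC>>C=C[n:3]1[n:5][n:8][c:9](CC)[c:7]1C(=O)OC`. In the azide `C=C[N:3]=[N+:5]=[N-:8]`, N3 is the nitrogen that carries the vinyl group, N5 is the central nitrogen with the formal positive charge, and N8 is the terminal nitrogen with the formal negative charge. In the alkyne `CC[C:9]#[C:7]C(=O)OC`, C7 carries the methyl ester group and C9 carries the ethyl group. N3 therefore ends up next to the ester-bearing carbon, and N8 next to the ethyl-bearing carbon. The product `C=C[n:3]1[n:5][n:8][c:9](CC)[c:7]1C(=O)OC` holds a five-membered ring made of three nitrogens and two carbons. Inside the partners, C7-C9 is drawn as a triple bond in the alkyne and as a ring bond in the product. No bond is marked as breaking.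

Three things are open. Do the bond changes come in one stage or in several? Where on the path does the transition state lie? How far has each of the two new bonds come there?

Two conventions are needed to read what follows. On bonding, by bond order is meant the Wiberg bond order in the IAO basis, by charge the IAO charge. On energies, unless something else is named, an energy here is an electronic energy at B3LYP-D3(BJ)/def2-SVP in the gas phase, and a barrier is counted from the complex of the two partners.

The shape of the path comes at the start of the answer: along the path the bonds change in one stage.

Now the top of the profile. The things to look at there are the two distances between the partners and their bond orders, set beside the energy. In the calculation, at 32% of the stretch of the path in which the bonds change the electronic energy at B3LYP-D3(BJ)/def2-SVP in the gas phase is 18.4 kcal/mol above the complex of the two partners, with N3-C7 at 2.20 Å (bond order 0.25), N8-C9 at 2.22 Å (0.27). This point is the saddle point itself, as the transition state lies at 32% of the stretch of the path in which the bonds change. As to its character, judged by how far the bond changes have come, the transition state is early. How do the two new bonds compare there? The computed bond orders say that at the transition state, N3-C7 and N8-C9 are about equally far along.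

How high is the climb? The path's own level yields a barrier of 18.4 kcal/mol in electronic energy above the complex of the two partners at B3LYP-D3(BJ)/def2-SVP in the gas phase. A single-point energy on the same geometries gives a barrier of 23.3 kcal/mol in electronic energy above the complex of the two partners at ωB97M-V/def2-TZVP//B3LYP-D3(BJ)/def2-SVP in the gas phase.

Beyond the saddle point the question is where each new bond reaches the midpoint of its change. For the bond at the ester-bearing carbon, N3-C7 is half changed at 58% of the stretch of the path in which the bonds change. For the bond at the ethyl-bearing carbon, N8-C9 is half changed at 57% of that stretch.

What remains is the product end of the stretch. There the same two bonds are to be read as ring bonds, along with the energy relative to the starting complex. Near the end, at 99% of the stretch of the path in which the bonds change the electronic energy at B3LYP-D3(BJ)/def2-SVP in the gas phase is 44.2 kcal/mol below the complex of the two partners, with N3-C7 at 1.49 Å (bond order 1.11), N8-C9 at 1.39 Å (1.29).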